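`C[CH:7](N)[O:3][CH:2]=O`

Which bonds have to be made and broken among C2, H7, C7 and O3 in `C[CH:7](N)[O:3][CH:2]=O>>C[C:7](N)=[O:3].O=[CH2:2]`? In this step a carbon-hydrogen bond forms, a carbon-hydrogen bond breaks, a carbon-oxygen bond breaks and a carbon-oxygen single bond becomes a double bond; the steps of its class, steps that start from one molecule, taken from two public data sets and computed anew, all share this pattern of bonds between the same elements. Membership goes by the changing bonds and by which of them share an atom, not by what else the molecule bears; the largest member has 9 non-hydrogen atoms.

What are you looking at? The reactant `C[CH:7](N)[O:3][CH:2]=O` is a formate ester. On one side of the ester oxygen O3 stands the carbon C7, which carries a methyl group, an amino group, the hydrogen H7 and O3 itself. On the other side stands the formyl carbon C2, which carries O3, a doubly bonded oxygen and a hydrogen of its own. Where does H7 go? It leaves C7 and lands on C2, the carbon at the far side of O3: C2-H7 forms and C7-H7 breaks. And what happens to O3? It stays on C7 and parts from C2: C2-O3 breaks and C7-O3 rises to a double bond. At the saddle point C2, O3, C7 and H7 make up a ring of four atoms. One molecule splits into two. One product, `C[C:7](N)=[O:3]`, is acetamide, with C7 now a carbonyl carbon; the other, `[CH2:2]=O`, is formaldehyde, with two hydrogens on C2, H7 among them.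

Geometries from B3LYP-D3(BJ)/def2-SVP; on them electronic energies in the gas phase, barriers from the minimum at the reactant end of the path. The barrier of this step: 59.2 kcal/mol at M06-2X/def2-TZVP; 58.2 kcal/mol at ωB97M-V/def2-TZVP; the move, -1.0 kcal/mol. In its class, 64 steps computed alike, the same change comes to -2.3 kcal/mol in the median and to between -2.9 kcal/mol and -1.5 kcal/mol in eight of ten: this step lies over the upper end of that span. For a next step computed alike expect the barrier at ωB97M-V/def2-TZVP within 0.8 kcal/mol of its barrier at M06-2X/def2-TZVP plus the class's median: the sum lay that near in eight of ten or more of the steps counted. This step's own two misses: 1.0 kcal/mol with nothing added, 1.3 kcal/mol with the median added (56.9 kcal/mol against 58.2 kcal/mol); the second is outside the allowance; for this one step adding the median widens the miss. The 64 steps counted include this step.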